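`C[C@]1(C=O)C[C@:1]2(C)[N:9]=[CH:8][C@H:3]1[N:5]=[N:7]2>>C[C@]1(C=O)C[C:1](C)=[N:9][CH:8]=[CH:3]1.[N:5]#[N:7]`

`COC[C@@]1(C)C[C@:1]2(C)[N:9]=[CH:8][C@H:3]1[N:5]=[N:7]2>>COC[C@@]1(C)C[C:1](C)=[N:9][CH:8]=[CH:3]1.[N:5]#[N:7]`

Read from left to right, both reactions drawn here are of one class: each is a retro-Diels-Alder loss of dinitrogen from the bridged adduct of an azine and an alkene or allene.

The single change between the two structures is one substituent on a ring carbon: the formyl member carries a formyl group there, and the methoxymethyl member carries a methoxymethyl group. Each reactant is a bridged bicycle in which the bridgehead carbons C1 and C3 are joined by three bridges of two atoms each: N7 and N5, double-bonded to each other; N9 and C8, also double-bonded to each other; and a methylene carbon bonded to a quaternary carbon. C1 bears a methyl group and C3 a hydrogen. The quaternary carbon holds a methyl group and the changed group; it is bonded directly to C3 and to the methylene carbon, which is attached to C1. The changed group stands next to C3, an atom that loses a bond, and the carbon bearing it neither gains nor loses one. In both reactions C1-N7 and N5-C3 break, and no bond forms between two unbonded atoms. N7-N5 rises to a triple bond, C1-N9 rises to a double bond, C3-C8 rises to a double bond, and C8-N9 drops to a single bond. The products are dinitrogen and a six-membered ring containing one nitrogen atom, with the changed group still in place.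

All barriers here come from one level, B3LYP-D3(BJ)/def2-SVP, in the gas phase; the zero of both barriers is the reactant at its lowest located minimum; two barriers that lie 1.0 kcal/mol or less apart count as too close to call; the geometries come from B3LYP-D3(BJ)/def2-SVP for both kinds of energy, the harmonic frequencies from the same level; for the free energies every molecule counts as an ideal gas at 1 atm and 298.15 K. The formyl member's barrier stands at 6.9 kcal/mol and the methoxymethyl member's at 8.2 kcal/mol in electronic energy, a gap of 1.3 kcal/mol with the formyl member as the lower. The formyl member comes to a barrier of 4.8 kcal/mol in free energy, the methoxymethyl member to one of 6.0 kcal/mol: the two lie 1.2 kcal/mol apart, and the formyl member has the lower barrier. From electronic energy to free energy the formyl member's barrier moves by -2.1 kcal/mol and the methoxymethyl member's by -2.2 kcal/mol; the methoxymethyl member's barrier less the formyl member's makes a gap of +1.3 kcal/mol before the change and of +1.2 kcal/mol after, a move of 0.1 kcal/mol. Among 416 counted pairs that 385 reactions of the class form, a gap moves by 0.1 kcal/mol in the median where a barrier moves by 2.2 kcal/mol (sizes alone), and by 0.3 kcal/mol or less in eight pairs of ten; where the gap is called in electronic energy, in 71 pairs, the order holds in free energy in 44, turns in none and is too close to call in 27; the class's count takes in this pair too. When a further pair of the class is taken up, the gap in free energy is usually found within 0.3 kcal/mol of the gap in electronic energy; the barriers themselves move at least twice as far: 2.2 kcal/mol in the median against 0.1 kcal/mol; what is counted is what the change of the kind of energy does to a pair's gap, not the error of the harmonic treatment. Here the gap moves by 0.1 kcal/mol, which is within the allowance of 0.3 kcal/mol; the order of the two holds, with the formyl member the lower in electronic energy as in free energy.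

How often such an estimate holds was counted on some computed cases of the class; for further cases it may hold less often.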